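Reading `Cl/[CH:6]=[CH:8]/[CH:7]=[CH2:3].O=C/[CH:9]=[CH:4]/c1ccco1>>O=C[C@H:9]1[C@H:6](Cl)[CH:8]=[CH:7][CH2:3][C@@H:4]1c1ccco1`, the bonds to make are C3-C4 and C6-C9, and no pair of bonded atoms gets separated.

As drawn, from left to right, this step is a Diels-Alder reaction.

Left side, molecule one: `[CH2:3]=[CH:7]/[CH:8]=[CH:6]/Cl`, an open chain of four carbons running C6, C8, C7, C3. Chlorine sits on C6 at one chain end, and C3 is the methylene end at the other. Molecule two: `O=C/[CH:9]=[CH:4]/c1ccco1`, an aldehyde with its formyl group on C9. A furan ring hangs on C4, attached through the ring carbon next to the ring oxygen. The C8-C6 and C4-C9 double bonds are both drawn trans.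

Right side: `O=C[C@H:9]1[C@H:6](Cl)[CH:8]=[CH:7][CH2:3][C@@H:4]1c1ccco1`, a single molecule built on a six-membered carbon ring. C3-C4 and C6-C9 are the two ring bonds that are new. What goes is the second bond of three drawn double bonds. C3-C7 drops to a single bond. C8-C6 drops to a single bond. C4-C9 drops to a single bond. C7-C8 rises to a double bond, and it is the one double bond of the new ring. C9, C6 and C4 are drawn as stereocentres on the right, each carrying its group from the left side.

Each reaction energy is the difference between the separate, relaxed molecules of the two sides: what the product side has, less what the reactant side has; energies, geometries and harmonic frequencies alike come from B3LYP-D3(BJ)/def2-SVP, gas phase; the class is one in which two molecules become one. The electronic reaction energy of this step, -36.3 kcal/mol, becomes -31.5 kcal/mol with zero-point energy: the correction amounts to +4.8 kcal/mol. The correction is a change in zero-point energy, the energy that every vibration keeps even at absolute zero: two molecules end as one, so free motion has turned into further vibrations, and the product side holds more zero-point energy. Across all classes, over 22,029 computed steps in which two molecules become one (none larger than 28 non-hydrogen atoms), around a median of +4.5 kcal/mol, four in five of the corrections lie from +3.4 kcal/mol to +5.6 kcal/mol; for a similar step of a class not counted here: add 4.5 kcal/mol to its electronic reaction energy; margin 1.1 kcal/mol. That count is mostly of cycloadditions, though, and a whole class of any kind can lie outside its margin. Narrowed to this class (4,083 counted steps) the median correction is +5.1 kcal/mol and four in five fall between +3.6 kcal/mol and +5.6 kcal/mol; this step lies inside that range. The reaction energy with zero-point energy of a further step of this class is estimated by its electronic reaction energy plus 5.1 kcal/mol, the margin being 1.5 kcal/mol, as far as that range reaches from the median; what the margin covers is the correction's spread, not the error of a reaction energy. For this step the count of molecules alone leads to -31.8 kcal/mol, the calculation to -31.5 kcal/mol: a gap of 0.3 kcal/mol, inside the count's margin of 1.1 kcal/mol. Worked with the class's median, -36.3 kcal/mol plus 5.1 kcal/mol comes to -31.2 kcal/mol, 0.3 kcal/mol from the computed -31.5 kcal/mol, inside the class's margin of 1.5 kcal/mol; of the two rules neither lands nearer.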